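Look first at what sits on the reacting atoms. The diene `Cl[C:4]1=[CH:8][CH:7]=[CH:6]C1` is a five-membered ring with a chlorine on C4, one end of its diene unit, while the other end, C6, carries only hydrogen. In the partner `N#C/[CH:3]=[CH:1]/Cl`, C3 bears the cyano group and C1 bears a chlorine. Which bonds must change? C4-C3 forms and C6-C1 forms, the reacting atoms make a ring of six at the transition state, and the path taken is the exo one.

How high would you place the saddle point from the drawings alone? The forecaster reasoned that the cyano group helps the addition along. It thought that the chlorine on C1 helps in the same way but also gets in the way of the diene. It expected a further cost from C4 becoming a fully substituted carbon, so the barrier should lie somewhat above that of the unsubstituted parent pair. For the reaction energy, the forecaster reasoned that two pi bonds are traded for two sigma bonds. It expected the neighbouring substituents of the product to trim that release slightly.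

Now the convention: the level is ωB97M-V/def2-TZVP//B3LYP-D3(BJ)/def2-SVP in the gas phase and the energies are given in electronic energy, unless something else is named; a barrier is counted from the separated molecules. For this saddle point the calculation finds a barrier of 16.4 kcal/mol in electronic energy above the separated molecules at ωB97M-V/def2-TZVP//B3LYP-D3(BJ)/def2-SVP in the gas phase. On the climb, the blind forecast of 19.5 kcal/mol for the barrier in electronic energy above the separated molecules at ωB97M-V/def2-TZVP//B3LYP-D3(BJ)/def2-SVP in the gas phase came out 3.1 kcal/mol too high. The blind forecast of -34.0 kcal/mol for the reaction energy in electronic energy between the separate, relaxed molecules of the two sides at ωB97M-V/def2-TZVP//B3LYP-D3(BJ)/def2-SVP in the gas phase came out 2.2 kcal/mol too low.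

What happens when you change the kind of energy? Zero-point energy comes next: going from electronic energy to electronic energy with zero-point energy at B3LYP-D3(BJ)/def2-SVP in the gas phase raises the barrier, counted from the separated molecules, by 1.6 kcal/mol. For the enthalpy, going from electronic energy to enthalpy at B3LYP-D3(BJ)/def2-SVP in the gas phase moves the barrier, counted from the separated molecules, by 0.9 kcal/mol, which counts as about the same. With the harmonic free energy you get a barrier of 31.4 kcal/mol in free energy (harmonic, 1 atm) above the separated molecules at ωB97M-V/def2-TZVP//B3LYP-D3(BJ)/def2-SVP in the gas phase. The treatment of low modes after Grimme lets each vibration's entropy lie between that of a harmonic oscillator and that of a free rotor, closer to the rotor the softer the vibration, while zero-point energy and enthalpy stay harmonic. Treated that way, the same saddle point has a barrier of 31.8 kcal/mol in free energy (low modes after Grimme, 1 atm) above the separated molecules at ωB97M-V/def2-TZVP//B3LYP-D3(BJ)/def2-SVP in the gas phase. At the other standard state it is a barrier of 29.9 kcal/mol in free energy (low modes after Grimme, 1 M) above the separated molecules at ωB97M-V/def2-TZVP//B3LYP-D3(BJ)/def2-SVP in the gas phase.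

And with other levels on the same geometries? Side by side, the barrier in electronic energy above the separated molecules in the gas phase, always with the saddle point and the minima on both sides as optimised at B3LYP-D3(BJ)/def2-SVP, comes to 10.4 kcal/mol at B3LYP-D3(BJ)/def2-SVP, 14.5 kcal/mol at B3LYP-D3(BJ)/def2-TZVP, 12.9 kcal/mol at M06-2X/6-311+G(d,p), 16.4 kcal/mol at ωB97X-D/6-311+G(d,p) and 16.4 kcal/mol at ωB97M-V/def2-TZVP.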